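Look at what sits on the reacting atoms in `c1coc(/[CH:4]=[CH:5]/[CH:2]=[CH2:6])c1.C=CC(=O)[CH:9]=[CH2:7]>>C=CC(=O)[C@H:9]1[C@@H:4](c2ccco2)[CH:5]=[CH:2][CH2:6][CH2:7]1`. C4 carries the furan ring and stands at one end of a chain of four carbons, C4, C5, C2 and C6. C6, at the other end, is a plain methylene end. In the second molecule C9 carries the carbonyl group, and C7 is the methylene end of that vinyl arm. Beyond the carbonyl sits a second vinyl arm, and you will find it untouched in the product.

What has to happen? C6-C7 forms and C4-C9 forms, so a ring of six carbons closes. C7-C9 drops to a single bond, C5-C4 drops to a single bond, C6-C2 drops to a single bond, and C2-C5 rises to a double bond. As drawn, from left to right, this step is a Diels-Alder reaction. The transition state you are looking at is endo, with the ketone carbonyl group s-cis to the reacting C7-C9 double bond.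

What would you guess from the structures alone? The forecaster reasoned that the furan ring would raise the filled frontier orbital of the diene. It reasoned that the ketone would withdraw electrons from the alkene. The forecaster expected this pairing to bring the barrier below that of unactivated cycloadditions. The forecaster argued that turning two pi bonds into two sigma bonds should release energy. It expected the lost conjugation of the furan ring and the ketone to reduce that release somewhat.

Now you need a convention. The setting, unless another is named: electronic energy, ωB97M-V/def2-TZVP//B3LYP-D3(BJ)/def2-SVP, the gas phase, with a barrier measured from the separated molecules.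

How high is the saddle point, then? With the saddle point and the minima on both sides kept as optimised at B3LYP-D3(BJ)/def2-SVP, the barrier in electronic energy above the separated molecules in the gas phase comes to 5.0 kcal/mol at B3LYP-D3(BJ)/def2-SVP, 17.2 kcal/mol at B3LYP/6-31G(d), 13.0 kcal/mol at ωB97X-D/def2-TZVP and 12.8 kcal/mol at ωB97M-V/def2-TZVP. The blind forecast of 17.0 kcal/mol for the barrier in electronic energy above the separated molecules at ωB97M-V/def2-TZVP//B3LYP-D3(BJ)/def2-SVP in the gas phase turned out 4.2 kcal/mol too high.

Start at the level of the geometries, and from B3LYP-D3(BJ)/def2-SVP to B3LYP/6-31G(d)//B3LYP-D3(BJ)/def2-SVP the barrier, counted from the separated molecules, rises by 12.2 kcal/mol; both barriers are in electronic energy in the gas phase. Start there again, and from B3LYP-D3(BJ)/def2-SVP to ωB97X-D/def2-TZVP//B3LYP-D3(BJ)/def2-SVP the barrier, counted from the separated molecules, rises by 8.0 kcal/mol; both barriers are in electronic energy in the gas phase.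

What does a continuum solvent do? At B3LYP-D3(BJ)/def2-SVP, in electronic energy, a conductor-like polarizable continuum model of toluene in place of the gas phase moves the barrier, counted from the separated molecules, by 0.1 kcal/mol: the two values count as about the same; at B3LYP-D3(BJ)/def2-SVP, in electronic energy, the SMD (solvation model based on density) continuum model of toluene in place of the gas phase moves the barrier, counted from the separated molecules, by 0.4 kcal/mol: the two values count as about the same. At B3LYP-D3(BJ)/def2-SVP, in electronic energy, a conductor-like polarizable continuum model of acetonitrile in place of the gas phase moves the barrier, counted from the separated molecules, by 0.4 kcal/mol: the two values count as about the same; at B3LYP-D3(BJ)/def2-SVP, in electronic energy, the SMD (solvation model based on density) continuum model of acetonitrile in place of the gas phase moves the barrier, counted from the separated molecules, by 0.4 kcal/mol: the two values count as about the same.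

Where does the step lead? The path ends with a -27.2 kcal/mol reaction energy at B3LYP-D3(BJ)/def2-SVP in the gas phase, in electronic energy, between the minima at the two ends of the path. It also ends with a -33.2 kcal/mol reaction energy at ωB97M-V/def2-TZVP//B3LYP-D3(BJ)/def2-SVP in the gas phase, in electronic energy, between the minima at the two ends of the path. The step shows a -42.3 kcal/mol reaction energy at ωB97M-V/def2-TZVP//B3LYP-D3(BJ)/def2-SVP in the gas phase, in electronic energy, between the separate, relaxed molecules of the two sides. The blind forecast of -36.0 kcal/mol for the reaction energy in electronic energy between the separate, relaxed molecules of the two sides at ωB97M-V/def2-TZVP//B3LYP-D3(BJ)/def2-SVP in the gas phase turned out 6.3 kcal/mol too high.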